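Both partners carry their substituents directly on the atoms that react. In `CC(=O)/[CH:7]=[N+:2](/C)[O-:3]`, C7 bears an acetyl group and a hydrogen and is double-bonded to N2. N2 carries a methyl group and the formal positive charge, and O3, bonded to N2, holds the formal negative charge. In `CC[C:1]#[C:5]C`, the triple bond joins C1, which bears an ethyl group, to C5, which bears a methyl group. The two alkyne carbons are therefore told apart by one substituent each, and those substituents differ by one methylene unit. The other partner offers two distinct ends, C7 and O3, and each end can meet either alkyne carbon.

That gives a fork with two branches. Path 1 is drawn as `CC(=O)/[CH:7]=[N+:2](/C)[O-:3].CC[C:1]#[C:5]C>>CC[C:1]1=[C:5](C)[C@@H:7](C(C)=O)[N:2](C)[O:3]1`. Here C7-C5 forms and O3-C1 forms, and the oxygen ends up on the carbon with the ethyl group. Path 2 is drawn as `CC(=O)/[CH:7]=[N+:2](/C)[O-:3].CC[C:1]#[C:5]C>>CC[C:1]1=[C:5](C)[O:3][N:2](C)[C@@H:7]1C(C)=O`. Here the pairing is exchanged: C7-C1 forms and O3-C5 forms, and the oxygen ends up on the carbon with the methyl group. The products are `CC[C:1]1=[C:5](C)[C@@H:7](C(C)=O)[N:2](C)[O:3]1` and `CC[C:1]1=[C:5](C)[O:3][N:2](C)[C@@H:7]1C(C)=O`, and each holds a five-membered ring. C7-N2 drops to a single bond on each path, and the carbon-carbon triple bond of the alkyne is drawn as a double bond in each product.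

Three questions are open. What lengths do the new bonds have at each transition state? How high is each barrier? And does the exchange of ethyl and methyl positions set the two transition states apart in any way?

At each transition state the reacting atoms form a ring of five atoms, and the carbonyl group on C7 is s-trans. For path 1, the optimised structure has 2.22 Å for C7-C5 and 2.07 Å for O3-C1 at the transition state of path 1. For path 2, the corresponding structure has 2.20 Å for C7-C1 and 2.09 Å for O3-C5 at the transition state of path 2.

The heights of the two barriers come next, and they share one starting point. Unless something else is named, barriers are counted from the separated molecules and given in electronic energy, in the gas phase, at ωB97M-V/def2-TZVP//B3LYP-D3(BJ)/def2-SVP. In the calculation, the barrier in electronic energy above the separated molecules at ωB97M-V/def2-TZVP//B3LYP-D3(BJ)/def2-SVP in the gas phase on path 1, 12.5 kcal/mol, and that on path 2, 12.3 kcal/mol, are about the same. Set side by side, the barrier in electronic energy above the separated molecules at ωB97M-V/def2-TZVP//B3LYP-D3(BJ)/def2-SVP in the gas phase of path 2 and that of path 1 lie 0.2 kcal/mol apart, which counts as about the same. On the verdict, path 2 and path 1 lie too close to name a winner.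

Turning to the two products, the reaction energy in electronic energy between the separate, relaxed molecules of the two sides at ωB97M-V/def2-TZVP//B3LYP-D3(BJ)/def2-SVP in the gas phase on path 1, -50.4 kcal/mol, and that on path 2, -50.5 kcal/mol, are about the same.

What, then, of the transition states themselves? How far have the forming bonds come on each path? Bond orders are Wiberg bond orders in the IAO basis, at B3LYP-D3(BJ)/def2-SVP. Comparing the two structures, the two paths are about the same in the mean share of their change in bond order that the two forming bonds have made and the synchronicity, all at the transition state. As for the place of these structures along the reaction coordinate, the transition state is early in both paths. Within path 1, the remaining question is how the two forming bonds stand against each other. Here at the transition state of path 1, C7-C5 and O3-C1 are about equally far along.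

For the barriers taken with the method of the geometry optimisations, the barrier in electronic energy above the separated molecules at B3LYP-D3(BJ)/def2-SVP in the gas phase on path 1, 8.4 kcal/mol, and that on path 2, 8.2 kcal/mol, are about the same.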